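The bonds to be made and broken can be read off the reaction as drawn: `c1ccc([C:6](COC/[CH:4]=[CH:7]/[CH:1]=[CH2:2])=[CH2:5])nc1>>c1ccc([C@@:6]23COC[C@@H:4]2[CH:7]=[CH:1][CH2:2][CH2:5]3)nc1`. As drawn, from left to right, this step is an intramolecular Diels-Alder reaction. Two bonds have to be made, C2-C5 and C4-C6, and no atom or group leaves the molecule. The reactant is a single open chain with a pyridine ring on it. One end of the chain is a diene running through C2, C1, C7 and C4, with a double bond between C2 and C1, a second double bond between C7 and C4, and a single bond between C1 and C7. C2 is an unsubstituted methylene end. C4 bears one hydrogen and a methylene group, and from there the chain runs through an ether oxygen and a second methylene group to C6. Three atoms therefore link C4 to C6. C6 carries the pyridine ring, joined through the ring carbon next to the nitrogen, and it has a double bond to C5, another unsubstituted methylene end. As C2-C5 and C4-C6 form, C2-C1 drops to a single bond, C7-C4 drops to a single bond, and C5-C6 drops to a single bond, while C1-C7 rises to a double bond. The product has two new rings sharing the C4-C6 bond: a six-membered carbon ring holding the new double bond, and a five-membered ring holding the oxygen. C6 now bears four carbon substituents, one of them the pyridine ring, and C4 keeps its hydrogen. On geometries from B3LYP-D3(BJ)/def2-SVP throughout: electronic energies in the gas phase, with barriers from the reactant at its lowest located minimum. Between B3LYP/def2-SVP and B3LYP-D3(BJ)/def2-SVP this step's barrier moves by -8.0 kcal/mol: from 25.5 kcal/mol to 17.5 kcal/mol. Over 329 steps of the class, computed alike, that change has a median of -7.3 kcal/mol; its middle eight tenths run from -9.0 kcal/mol to -4.6 kcal/mol: this step lies inside that span. For a next step of this class computed alike: add the class's median to the barrier at B3LYP/def2-SVP and allow for 2.7 kcal/mol: so near the sum came to the barrier at B3LYP-D3(BJ)/def2-SVP in eight of ten or more of these steps. On this step itself 25.5 kcal/mol with the median added gives 18.2 kcal/mol, 0.7 kcal/mol from the 17.5 kcal/mol at B3LYP-D3(BJ)/def2-SVP: within that allowance.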